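`C(C[CH3:7])O[CH:10]=[O:6]>>C1C[CH2:7][C@H:10]([OH:6])O1` is the first reaction, and `[H]/[N:3]=[CH:9]/[CH:8]=[C:12](N)N>>N[C:12]1(N)[C@H:8]2[NH:3][C@H:9]21` is the second reaction. Which of the two has the higher barrier, the propyl formate that closes into a five-membered ring or the diamino imine that closes into two three-membered rings, and how does the gap between them change on the way from electronic energy to free energy?

Start with the first reaction and read it like any substrate on a notebook page: the functional group, then the chain. The starting material is propyl formate, the ester of formic acid and propanol. The acid end is a single carbon, C10, which carries one hydrogen, a double bond to the carbonyl oxygen O6 and a single bond to the ester oxygen. The alcohol end is a straight chain of three carbons running out from that ester oxygen: a methylene group on the oxygen, a methylene group in the middle, and at the open end a methyl group, C7. One of the three hydrogens on C7, the one that moves, is called H7 here. There is no ring in the molecule, no charge, and no heteroatom beyond the two oxygens.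

The product is a ring of five atoms: the ester oxygen, the two unlabelled methylene carbons, C7 and C10. That makes it a tetrahydrofuran ring with a hydroxyl group on the carbon next to the ring oxygen. C10 now bears four different groups: the ring oxygen, the hydroxyl oxygen O6, C7 and one hydrogen, and the drawing marks it as a stereocentre. The old methyl group is now a ring methylene. Four changes lead there. C7-C10 forms, and this new carbon-carbon bond closes the ring. C7-H7 breaks and O6-H7 forms, so H7 leaves the carbon at the chain end and lands on the oxygen. C10-O6 drops to a single bond, and the carbonyl group has become a hydroxyl group. At the transition state the reacting atoms C7, C10, O6 and H7 form a ring of four atoms. What stands at the end that was absent at the start is a ring, a hydroxyl group and a stereocentre; the carbonyl group and the methyl group are gone.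

The second reaction starts from an open chain of four heavy atoms in a row, N3, C9, C8 and C12, with a double bond at each end. N3 is an imine nitrogen with one hydrogen on it, double-bonded to C9. C9 carries one hydrogen and a single bond to C8. C8 carries one hydrogen and a double bond to C12. C12 has no hydrogen of its own and bears two unlabelled amino groups. So the molecule is an imine and a diamino alkene joined through one single bond, with three nitrogens and three carbons and no oxygen at all.

On the product side the chain has shut on itself. C12-C9 forms and C8-N3 forms. C12-C8 drops to a single bond and C9-N3 drops to a single bond. No bond on the drawing breaks, and every hydrogen stays on the atom that carried it. The result is two three-membered rings that share the atoms C8 and C9: one ring of three carbons, C8, C9 and C12, and one ring of two carbons and a nitrogen, C8, C9 and N3. C12 still bears both amino groups, N3 is now a ring nitrogen that keeps its hydrogen, and C8 and C9 are each bonded to one another, to C12 and to N3. At the transition state the reacting atoms N3, C9, C8 and C12 form a ring of four atoms. Both double bonds of the starting chain are gone, and two rings and two stereocentres have appeared.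

Now the two drawings next to each other. Each reaction takes one neutral molecule to one neutral molecule, each forms two bonds, and each turns an open chain into a ring compound. The formate ends with one ring of five atoms, the imine with two rings of three atoms. The formate has oxygen in its changing atoms and the imine has nitrogen. The formate gives up one double bond, the imine two. The formate has a hydrogen among its changing atoms, whereas the imine's changing atoms are carbon and nitrogen alone.

Side by side on the page, one or more of the bonds that form or break in the first reaction end at a hydrogen atom, in the second reaction none does; both start from one molecule and end as one; the two are paired because their electronic barriers lie within 5.0 kcal/mol, their heavy atoms within three, they share no molecule and are not of one class.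

Each barrier is counted from the minimum at the reactant end of the path; all stand at ωB97M-V/def2-TZVP on geometries from B3LYP-D3(BJ)/def2-SVP in the gas phase. Zero-point and thermal terms come from a frequency calculation at B3LYP-D3(BJ)/def2-SVP, at 298.15 K.

The barrier of the first reaction, kind by kind, in kcal/mol: 86.8 (electronic energy), 83.0 (with zero-point energy), 82.3 (enthalpy), 84.3 (free energy, harmonic, 1 atm), 83.9 (free energy, low modes after Grimme, 1 M).

The second reaction's barrier in kcal/mol: electronic energy 88.2; with zero-point energy 86.0; enthalpy 85.5; free energy (harmonic, 1 atm) 86.7; free energy (low modes after Grimme, 1 M) 86.7.

From 1 atm to 1 M neither free-energy barrier moves: in each reaction one species becomes one saddle point. Apart from the standard state, the last step moves the first reaction's barrier by about -0.3 and the second's by about 0.0 kcal/mol: the low modes' treatment after Grimme.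

The second reaction's barrier is the higher in both: by 1.4 kcal/mol in electronic energy and by 2.8 kcal/mol in free energy (low modes after Grimme, 1 M), a gap wider by 1.4 kcal/mol. Zero-point energy gives -1.6, the step to enthalpy -0.2, the step to free energy +0.8 and the last step -0.4 kcal/mol to the first reaction's barrier less the second's: in sum -1.4 kcal/mol, from -1.4 kcal/mol in electronic energy to -2.8 kcal/mol in free energy (low modes after Grimme, 1 M); a plus raises the first reaction's barrier against the second's. The largest of the four parts is that of zero-point energy; that step leads in 74 of every 100 pairs of this kind (a hydrogen at the changing bonds in one reaction alone; both from one molecule to one) drawn as this one is, computed alike, in which one step leads at all; the parts of zero-point energy and of the step to free energy have opposite signs. With zero-point energy the first reaction's barrier changes by -3.8 and the second reaction's by -2.2 kcal/mol: the lower step, by 1.6 kcal/mol, is the first reaction's.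

C7-H7 sits on the methyl group at the open end of the propyl chain. Above 2,500 cm-1 the first reaction has eight modes in the reactant and seven at the saddle point, the second seven and seven; in both the first count equals the number of bonds to hydrogen atoms; C7-H7, the one bond to hydrogen that breaks in the first reaction, stands beside one such mode that is missing at its saddle point; the second reaction has no bond to hydrogen that breaks and keeps every such mode.

Bonds to hydrogen sit all over both drawings, on carbon in the formate and on carbon and nitrogen in the imine, and their stretches can be set apart from everything else: the first reaction's zero-point step has -4.3 from the modes above 2,500 cm-1 and +0.5 kcal/mol from all other modes together, the second's -0.2 and -2.0 kcal/mol: the part of the modes above 2,500 cm-1 is the lower in the first reaction, by 4.1 kcal/mol.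

Our pair has one hydrogen on the move, and it sits in the formate: the zero-point step is the lower where a hydrogen is among the atoms whose bonds form or break, as in 79 of 100 pairs of this kind; here every pair of the kind is counted, whichever step leads, and only the two zero-point steps are compared.

In the first reaction one stretch of a bond to hydrogen, a mode above 2,500 cm-1, is there in the reactant and not at the saddle point: that of the bond that breaks; its zero-point energy comes off the barrier; all other modes together take back 2.5 kcal/mol of the 4.1 kcal/mol that the modes above 2,500 cm-1 put between the two zero-point steps.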